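`C[C:7]1=[C:1](F)[CH2:5][S:3](=O)(=O)[CH2:9]1>>C[C:7]([C:1](F)=[CH2:5])=[CH2:9].O=[S:3]=O`

`C[C:7]1=[C:1](c2ccncc2)[CH2:5][S:3](=O)(=O)[CH2:9]1>>C[C:7]([C:1](c1ccncc1)=[CH2:5])=[CH2:9].O=[S:3]=O`

As drawn, from left to right, either reaction is a cheletropic loss of sulfur dioxide from a 3-sulfolene to a diene.

One group is swapped between the two structures: the fluoro member carries a fluorine on C1, and the 4-pyridyl member carries a 4-pyridyl ring there, joined through the carbon opposite the ring nitrogen. The rest of the two starting materials is identical. Each is a five-membered ring holding one sulfur with two oxygens on it, two methylene groups and one carbon-carbon double bond. Going round the ring, C1 is double-bonded to C7, which bears a methyl group; C7 is joined to C9, C9 to S3, S3 to C5, and C5 back to C1. In both members two bonds break, C5-S3 and C9-S3, and nothing new forms between atoms that were apart. Within the carbon skeleton, C5-C1 and C7-C9 each rise to a double bond, and C1-C7 drops to a single bond. The swapped group sits on C1, which keeps its three neighbours and stands next to C5, whose bond to S3 breaks. The products are sulfur dioxide, made up of S3 and its two oxygens, and an open-chain diene with methylene ends at C5 and C9, the methyl group on C7 and the swapped group on C1.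

The energies at both levels rest on the geometries optimised at B3LYP-D3(BJ)/def2-SVP; the zero of both barriers is the reactant at its lowest located minimum; electronic energy and the gas phase apply to every barrier here; gaps of 1.0 kcal/mol or less are left uncalled.

At M06-2X/def2-TZVP one finds a barrier of 32.0 kcal/mol for the fluoro member and of 33.3 kcal/mol for the 4-pyridyl member; between the two lies a gap of 1.3 kcal/mol, the fluoro member being the lower.

At ωB97M-V/def2-TZVP the calculation gives 33.9 kcal/mol for the fluoro member and 35.0 kcal/mol for the 4-pyridyl member; between the two lies a gap of 1.1 kcal/mol, the fluoro member being the lower.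

The change from M06-2X/def2-TZVP to ωB97M-V/def2-TZVP moves the fluoro member's barrier by +1.9 kcal/mol and the 4-pyridyl member's by +1.7 kcal/mol: the gap (the 4-pyridyl member's barrier less the fluoro member's) goes from +1.3 kcal/mol to +1.1 kcal/mol and so moves by 0.2 kcal/mol.

Across 397 counted pairs of 293 reactions in this class, the median size of a barrier's move is 2.1 kcal/mol, that of a gap's move 0.2 kcal/mol; 0.4 kcal/mol or less is the move of eight gaps in ten; among the 240 pairs with a called gap at M06-2X/def2-TZVP the order is the same at ωB97M-V/def2-TZVP for 227, the other way round for none and too close to call for 13; the count takes in this pair too.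

Should a further pair of this class come up, carry the gap over from M06-2X/def2-TZVP to ωB97M-V/def2-TZVP unchanged and allow 0.4 kcal/mol, which covers eight cases of ten; the barriers themselves move at least twice as far: 2.1 kcal/mol in the median against 0.2 kcal/mol; how true either level is lies outside these numbers.

Here the gap moves by 0.2 kcal/mol, which is within the allowance of 0.4 kcal/mol; the order of the two holds, with the fluoro member the lower at M06-2X/def2-TZVP as at ωB97M-V/def2-TZVP.

How often such an estimate holds was counted on some computed cases of the class; for further cases it may hold less often.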